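What does the step `C[O:9][C:6]Cl.C[SiH:5](C)C>>C[O:9][C@H:6](Cl)[Si:5](C)(C)C` look like at its transition state, and how high is its barrier?

Seeing the structures, the forecaster thought that the methoxy group and the chlorine on C6 would both donate lone-pair density into an empty p orbital there, which would leave that carbon stabilized and only weakly electrophilic.

Let us pin down what stands on the page before we follow that thought further. The step drawn here, read from left to right, is an insertion of a singlet carbene into the Si-H bond of a hydrosilane. Partner A is `C[O:9][C:6]Cl`, which bears C6 and O9, and partner B is `C[SiH:5](C)C`, which bears Si5 and H5. In the drawing on the left, C6 carries O9 and a chlorine, and Si5 carries three methyl groups and H5. C6-Si5 forms, C6-H5 forms and Si5-H5 breaks. On the right, C6 has four neighbours: O9, the chlorine, Si5 and the former H5.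

Now back to the forecaster. The forecaster reasoned that the donation would raise the energy of the accepting orbital on C6. A real barrier above the complex of the two partners should come from that. The forecaster pictured H5 as hydridic and expected it to swing toward the empty orbital on C6. At the transition state, C6-H5 should be short already, and C6-Si5 should still be long. The forecaster reasoned that a strongly exothermic step should pass an early transition state, with the new bonds still far from their final lengths.

Now let us go through the calculation one thing at a time, and you can read each number against what you have just heard. Start with the frontier orbitals. Partner A has the HOMO of partner A at -6.6 eV at B3LYP-D3(BJ)/def2-SVP and the LUMO of partner A at -1.6 eV at B3LYP-D3(BJ)/def2-SVP. Partner B has the HOMO of partner B at -8.3 eV at B3LYP-D3(BJ)/def2-SVP and the LUMO of partner B at 1.3 eV at B3LYP-D3(BJ)/def2-SVP. The gap from the HOMO of partner B to the LUMO of partner A at B3LYP-D3(BJ)/def2-SVP, 6.6 eV, is smaller than the gap from the HOMO of partner A to the LUMO of partner B at B3LYP-D3(BJ)/def2-SVP, 7.9 eV.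

You can follow a bond along the path by watching its length, so the geometry comes next. The breaking bond comes in with Si5-H5 at 1.50 Å at the reactant end of the path, and the path takes it on to Si5-H5 at 1.58 Å at the transition state. Now the two forming bonds, one at a time. The carbon-silicon bond settles at C6-Si5 at 1.92 Å at the product end of the path, and on its way there it passes through C6-Si5 at 2.18 Å at the transition state. The forecast of 2.45 Å for C6-Si5 was 0.27 Å too long. The new carbon-hydrogen bond comes to C6-H5 at 1.11 Å at the product end of the path, reached by way of C6-H5 at 1.76 Å at the transition state. The forecast of 1.45 Å for C6-H5 was 0.31 Å too short.

Lengths are one way of following a bond, and there is a second way. The bond orders are of Wiberg's kind, in the IAO basis and the charges are IAO charges, at B3LYP-D3(BJ)/def2-SVP. Taking the three changing bonds, we have C6-Si5 with a bond order of 0.42 at the transition state, C6-H5 with a bond order of 0.32 and Si5-H5 with a bond order of 0.57. Beside them stands O9-C6 with a bond order of 1.32. How far has each of the three come? C6-Si5 has made 52% of its change in bond order. C6-H5 has made 34% of its change in bond order, and Si5-H5 has made 37% of its change in bond order. The three forming and breaking bonds have made 41% of their change in bond order on average, with a synchronicity of 0.87 at the transition state. The blind forecast that the transition state would be early does not hold: this is a central transition state. Along the path the bonds change in one stage.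

That leaves the second half of your question. What follows is electronic energy at ωB97M-V/def2-TZVP on geometries from B3LYP-D3(BJ)/def2-SVP in the gas phase wherever nothing else is named, with each barrier counted from the complex of the two partners. The step as a whole comes with a reaction energy of -59.9 kcal/mol in electronic energy between the minima at the two ends of the path at ωB97M-V/def2-TZVP//B3LYP-D3(BJ)/def2-SVP in the gas phase. Against that stands a barrier in electronic energy above the complex of the two partners at ωB97M-V/def2-TZVP//B3LYP-D3(BJ)/def2-SVP in the gas phase that comes to 12.0 kcal/mol. The blind forecast of 12.0 kcal/mol for the barrier in electronic energy above the complex of the two partners at ωB97M-V/def2-TZVP//B3LYP-D3(BJ)/def2-SVP in the gas phase was exactly right, which counts as a hit.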